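`C[N+:6](=[NH:1])[NH-:8].CC(=O)[C:3]#[CH:7]`

Two bonds have to be made here, N1-C7 and N8-C3: `C[N+:6](=[NH:1])[NH-:8].CC(=O)[C:3]#[CH:7]>>CC(=O)[C:3]1=[CH:7][NH:1][N:6](C)[NH:8]1`. The step drawn here, read from left to right, is a 1,3-dipolar cycloaddition of an azimine to an alkyne.

Start with the azimine, `C[N+:6](=[NH:1])[NH-:8]`. It is a chain of three nitrogens, N1, N6 and N8. The middle one, N6, carries a methyl group and the formal plus charge. N1 carries one hydrogen and is joined to N6 by a double bond. N8 also carries one hydrogen, has the formal minus charge, and is joined to N6 by a single bond.

The alkyne, `CC(=O)[C:3]#[CH:7]`, is a four-carbon ketone with its triple bond between C3 and C7. C3 carries the acetyl group, and C7 carries a single hydrogen at the open end of the alkyne. The two ends of the triple bond therefore differ: one bears the carbonyl group, the other bears hydrogen.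

The product, `CC(=O)[C:3]1=[CH:7][NH:1][N:6](C)[NH:8]1`, is a ring of five atoms, running C3, C7, N1, N6, N8 and back to C3. It carries no formal charges. In this ring N1 is bonded to C7, and N8 is bonded to C3. The nitrogen that had the double bond thus ends up on the hydrogen-bearing carbon, and the nitrogen that had the minus charge ends up on the acetyl-bearing carbon.

Three bonds already in place are touched as well. N1-N6 drops to a single bond. C7-C3 drops to a double bond, and this double bond stays in the ring, with the acetyl group on C3 and the hydrogen on C7. N6-N8 is drawn as a single bond on both sides of the arrow, while the formal charges on N6 and N8 are gone from the product. The methyl group stays on N6, which now stands between N1 and N8 with three single bonds. N1 and N8 each keep their hydrogen, and no hydrogen moves in this step.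

At the saddle point the reacting atoms form a ring of five atoms. A path was followed from there down to both ends, the two starting molecules on one side and the ring product on the other.

Energies are electronic, at B3LYP-D3(BJ)/def2-SVP in the gas phase, counted from the complex of the two partners; how far a bond has come means the share made of its change in Wiberg bond order between the path's two ends. The barrier comes to 14.9 kcal/mol, the reaction energy to -41.2 kcal/mol. At the saddle point N1-C7 measures 1.96 Å (bond order 0.48) and N8-C3 measures 2.25 Å (bond order 0.31). 35%: so far, on the mean, the two forming bonds have come at the saddle point; over 158 steps of the class, computed alike, the median is 30%, and the middle eight tenths run from 28% to 32%: this step lies over the upper end of that span. Halved at the median of their reaction energies, -51.5 kcal/mol, these steps show a median of 29% at the saddle points of the more downhill half and of 30% in the other half: within a point of each other: in this class the two halves do not part; this step is of the less downhill half. Three classes, computed alike and ordered by their median reaction energies, each with that median and, behind it, the median of how far the bonds have come at its saddle points: this step's own class, 158 steps: -51.5 kcal/mol, 30%; 434 steps of the kind a 1,3-dipolar cycloaddition of an azide to an alkene: -21.0 kcal/mol, 35%; 632 steps of the kind an electrocyclic ring opening of a cyclobutenone to a vinylketene: -1.5 kcal/mol, 59%. In this step's class the bonds have come within 2 points of the class's median in eight of ten or more of the steps: so much to allow for on a next step of the class.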